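Let us put the step on the board and begin with the bonds: `COCc1cc[c:1]([N:9]=[N+:2]=[N-:7])[n:4]c1>>COCc1cc[c:1]2[n:9][n:2][n:7][n:4]2c1`. One bond has to be made, N4-N7, between the ring nitrogen N4 and the end nitrogen N7 of the azide. Nothing on the drawing has to break outright. The bond orders of the calculation do move, though: N2-N7 goes down and C1-N9 goes up.

Let us walk along the atoms. N4 is bonded to C1, and C1 carries the azide through N9, then N2, then N7. Joining N7 to N4 therefore closes a ring. As drawn, the product has a new five-membered ring fused to the six-membered one. The plus charge on N2 and the minus charge on N7 of the drawn azide are gone from the drawn product, and the methoxymethyl group stands outside all of these changes.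

The step drawn here, read from left to right, is an azide-tetrazole ring closure.

So what does this closure cost, where do the two sides lie against each other, and how far do those numbers differ from level to level? We settle the ground rules before we write anything down. The level is B3LYP-D3(BJ)/def2-SVP in the gas phase and the energies are given in electronic energy, unless something else is named; a barrier is counted from the reactant at its lowest located minimum. The saddle point and the minima on both sides are optimised at B3LYP-D3(BJ)/def2-SVP, and every other level we discuss is a single point on those geometries.

We start at the level of the geometries. The calculation puts the climb to the saddle point at a 20.4 kcal/mol barrier in electronic energy above the reactant at its lowest located minimum at B3LYP-D3(BJ)/def2-SVP in the gas phase. Between the two sides of the step, it finds a reaction energy of 1.0 kcal/mol in electronic energy between the separate, relaxed molecules of the two sides at B3LYP-D3(BJ)/def2-SVP in the gas phase.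

Now we keep the geometries and open the next column on the board. What belongs to the barrier there, and to the reaction energy? For the climb we write a 21.1 kcal/mol barrier in electronic energy above the reactant at its lowest located minimum at B3LYP/def2-SVP//B3LYP-D3(BJ)/def2-SVP in the gas phase. Beside it on the board goes a reaction energy of 1.8 kcal/mol in electronic energy between the separate, relaxed molecules of the two sides at B3LYP/def2-SVP//B3LYP-D3(BJ)/def2-SVP in the gas phase. Going from B3LYP-D3(BJ)/def2-SVP to B3LYP/def2-SVP//B3LYP-D3(BJ)/def2-SVP, in electronic energy in the gas phase, moves the barrier, counted from the reactant at its lowest located minimum, by 0.7 kcal/mol, which counts as about the same.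

The last column on the board stands on the same structures. What goes into that column? The saddle point comes out with a 21.7 kcal/mol barrier in electronic energy above the reactant at its lowest located minimum at ωB97X-D/def2-TZVP//B3LYP-D3(BJ)/def2-SVP in the gas phase. For the two sides the calculation has a reaction energy of -3.5 kcal/mol in electronic energy between the separate, relaxed molecules of the two sides at ωB97X-D/def2-TZVP//B3LYP-D3(BJ)/def2-SVP in the gas phase. Going from B3LYP-D3(BJ)/def2-SVP to ωB97X-D/def2-TZVP//B3LYP-D3(BJ)/def2-SVP, in electronic energy in the gas phase, raises the barrier, counted from the reactant at its lowest located minimum, by 1.3 kcal/mol.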